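`C[CH2:6][OH:8].Fc1cccc([C:2](C(F)(F)F)=[O:7])c1`

How high is the barrier of this step, and how far does the number differ from level to level?

Let us start with the structures. On the left stands ethanol: C6 carries a methyl group, two hydrogens, one of them H6, and the oxygen O8, which bears H8. The other molecule has a carbonyl group made of C2 and O7, and C2 also carries a trifluoromethyl group and a phenyl ring with one fluorine on it. Written out, the reaction is `C[CH2:6][OH:8].Fc1cccc([C:2](C(F)(F)F)=[O:7])c1>>C[CH:6]=[O:8].Fc1cccc([C@H:2](C(F)(F)F)[OH:7])c1`.

Now set the two sides against each other. H6 moves from C6 to C2, and H8 moves from O8 to O7. H6-C2 forms, H8-O7 forms, H6-C6 breaks and O8-H8 breaks, so two bonds form and two break. C6-O8 rises to a double bond, and C2-O7 drops to a single bond.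

The step drawn here, read from left to right, is an uncatalysed transfer of two hydrogens from an alcohol to a carbonyl group.

The saddle point and the minima on both sides were optimised at B3LYP-D3(BJ)/def2-SVP, and each further level is a single point on those geometries. Three questions are open. How high is the barrier at each level? What reaction energy does each level give? And how far does each single-point barrier stand from the barrier at the geometry's own level?

For all that comes now, unless the sentence names something else, read every energy as electronic energy at B3LYP-D3(BJ)/def2-SVP in the gas phase and every barrier as measured from the separated molecules.

Take the barrier on the optimised structures, where the calculation gives a 17.1 kcal/mol barrier at B3LYP-D3(BJ)/def2-SVP in the gas phase, in electronic energy, above the separated molecules. The first single point yields a 25.5 kcal/mol barrier at M06-2X/def2-TZVP//B3LYP-D3(BJ)/def2-SVP in the gas phase, in electronic energy, above the separated molecules. The second single point yields a 26.3 kcal/mol barrier at ωB97M-V/def2-TZVP//B3LYP-D3(BJ)/def2-SVP in the gas phase, in electronic energy, above the separated molecules.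

Next, the two ends of the reaction. The optimised structures have a reaction energy of -3.2 kcal/mol at B3LYP-D3(BJ)/def2-SVP in the gas phase, in electronic energy, between the separate, relaxed molecules of the two sides. From the first single point comes a reaction energy of -4.6 kcal/mol at M06-2X/def2-TZVP//B3LYP-D3(BJ)/def2-SVP in the gas phase, in electronic energy, between the separate, relaxed molecules of the two sides. From the second comes a reaction energy of -4.8 kcal/mol at ωB97M-V/def2-TZVP//B3LYP-D3(BJ)/def2-SVP in the gas phase, in electronic energy, between the separate, relaxed molecules of the two sides.

That leaves the third question, the distance between the barriers. For the first single point, with B3LYP-D3(BJ)/def2-SVP as the reference, M06-2X/def2-TZVP//B3LYP-D3(BJ)/def2-SVP gives a barrier, counted from the separated molecules, that is 8.4 kcal/mol higher, in electronic energy in the gas phase. For the second single point, with B3LYP-D3(BJ)/def2-SVP as the reference, ωB97M-V/def2-TZVP//B3LYP-D3(BJ)/def2-SVP gives a barrier, counted from the separated molecules, that is 9.2 kcal/mol higher, in electronic energy in the gas phase.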